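At the reactant end of the path every bond stands as drawn. On one side is the alcohol `[CH3:5][OH:4]`, whose carbon C5 carries H5 and whose oxygen O4 carries H4. On the other side is the imine `CCC/[N:6]=[CH:1]/c1ccccc1`, with a double bond joining C1 to N6; C1 bears the phenyl ring and N6 the propyl chain. The whole step is `[CH3:5][OH:4].CCC/[N:6]=[CH:1]/c1ccccc1>>[CH2:5]=[O:4].CCC[NH:6][CH2:1]c1ccccc1`. Its right side holds the aldehyde `C=O` and the amine `CCCNCc1ccccc1`.

The step drawn here, read from left to right, is an uncatalysed transfer of two hydrogens from an alcohol to an imine.

Set the two sides against each other and the changes appear. H5 goes from C5 to C1, and H4 goes from O4 to N6. So H5-C1 forms and H4-N6 forms, while H5-C5 breaks and O4-H4 breaks. C5-O4 rises to a double bond, and C1-N6 drops to a single bond. What stays open is where the transition state lies on the path, and how these changes are spaced along it.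

Energies and bond orders enter from here on. What follows is electronic energy at B3LYP-D3(BJ)/def2-SVP in the gas phase wherever nothing else is named, with each barrier counted from the complex of the two partners. By bond order is meant the Wiberg bond order in the IAO basis, by charge the IAO charge.

H4 and H5 are the atoms to watch. Where do they stand on the climb?
24% into the stretch of the path in which the bonds change, the electronic energy at B3LYP-D3(BJ)/def2-SVP in the gas phase stands at 26.5 kcal/mol above the complex of the two partners; H5-C1 is 1.74 Å long (bond order 0.12), H4-N6 is 1.34 Å long (0.34), H5-C5 is 1.14 Å long (0.82), O4-H4 is 1.14 Å long (0.55).

Where on the path does the transition state lie?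
The transition state comes at 46% of the stretch of the path in which the bonds change, and judged by how far the bond changes have come, the transition state is central.

How high is the barrier there?
The climb to that transition state comes out as a barrier of 35.3 kcal/mol in electronic energy above the complex of the two partners at B3LYP-D3(BJ)/def2-SVP in the gas phase. Beside it stands a barrier of 39.9 kcal/mol in electronic energy above the complex of the two partners at ωB97M-V/def2-TZVP//B3LYP-D3(BJ)/def2-SVP in the gas phase.

Do the bonds change together or one after the other?
Along the path H5-C1 lags behind H4-N6, along the path H5-C5 lags behind H4-N6, and along the path O4-H4 changes before H5-C5.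

For H4, where on the path are its two bonds half changed?
O4-H4 is half changed at 32% of the stretch of the path in which the bonds change, and H4-N6 is half changed at 32% of that stretch.

And for H5?
H5-C5 is half changed at 52% of that stretch, and H5-C1 is half changed at 54% of that stretch.

Next the atoms to watch are C1 and N6, which receive H5 and H4. 93% into the stretch of the path in which the bonds change, the electronic energy at B3LYP-D3(BJ)/def2-SVP in the gas phase stands at 19.9 kcal/mol above the complex of the two partners; H5-C1 is 1.13 Å long (bond order 0.83), H4-N6 is 1.02 Å long (0.85), H5-C5 is 1.88 Å long (0.08), O4-H4 is 1.80 Å long (0.05). At 93% of that stretch the path is not yet at its end: the energy there lies 10.2 kcal/mol above the minimum at the product end of the path. The step has a reaction energy in electronic energy between the minima at the two ends of the path at B3LYP-D3(BJ)/def2-SVP in the gas phase that comes to 9.7 kcal/mol.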